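`C/[CH:9]=[CH:8]/C.C[C:7](=[O:5])[O:6][OH:1]>>C[C@@H:9]1[C@@H:8](C)[O:1]1.C[C:7]([OH:5])=[O:6]`

`C/[CH:9]=[CH:8]/Br.C[C:7](=[O:5])[O:6][OH:1]>>C[C@H:9]1[C@H:8](Br)[O:1]1.C[C:7]([OH:5])=[O:6]`

The pair shown is made of two reactions of a single class: each time, from left to right as drawn, an epoxidation of an alkene by a peracid (the Prilezhaev reaction).

The peracid stands on the left-hand side of both the methyl member and the bromo member, and the carboxylic acid on the right-hand side of both. Beside the peracid, each left-hand side holds an alkene; beside the carboxylic acid, each right-hand side holds an epoxide, a three-membered ring of two carbons and one oxygen. The bonds that change are the same in both members. C9-O1, C8-O1 and H1-O5 form, while O1-H1 and O1-O6 break. C9-C8 drops to a single bond, C7-O5 drops to a single bond, and O6-C7 rises to a double bond. The one group that differs sits on C8: a methyl group in the methyl member, a bromo group in the bromo member. On the left-hand side C8 is an alkene carbon, on the right-hand side a ring carbon; on both sides the group stands directly on an atom whose bonds change.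

Either member's reaction energy is a difference between the separate, relaxed molecules of the two sides: right-hand side less left-hand side; the four numbers rest on the structures optimised in the gas phase; a difference of 1.0 kcal/mol or less is too close to call; above that, the lower reaction energy is the more negative or less positive one; what is compared throughout is the electronic reaction energy at B3LYP-D3(BJ)/def2-SVP. For the reaction energy in the gas phase the calculation returns -50.1 kcal/mol for the methyl member and -49.4 kcal/mol for the bromo member; the two differ by 0.7 kcal/mol: too close to call. In a conductor-like polarizable continuum model of acetonitrile the methyl member shows a reaction energy of -52.9 kcal/mol, the bromo member one of -51.8 kcal/mol: a difference of 1.1 kcal/mol, and the methyl member lies lower. The bromo member's reaction energy less the methyl member's equals the energy of an exchange on paper, in which the bromo member's reaction runs forwards and the methyl member's backwards. The shifts from the gas phase to the conductor-like model of acetonitrile are -2.8 kcal/mol (the methyl member) and -2.4 kcal/mol (the bromo member): the difference goes from +0.7 kcal/mol to +1.1 kcal/mol, a change of 0.4 kcal/mol. For 570 counted pairs from 412 reactions of the class, by size, reaction energies shift by 2.7 kcal/mol in the median and differences change by 0.3 kcal/mol; eight in ten differences change by no more than 0.8 kcal/mol; a lower member is named in the gas phase in 314 pairs; in the conductor-like model of acetonitrile that member stays lower in 288, gives way in none, and the call is too close in 26; this pair is one of the pairs counted for the class. Looking ahead to the next pair of this class, estimate the difference in the conductor-like model of acetonitrile by the one in the gas phase; eight times out of ten the two lie within 0.8 kcal/mol; in 288 of the 314 ranked pairs the lower member stays the same; one reaction energy alone shifts by 2.7 kcal/mol in the median, at least double the 0.3 kcal/mol of a difference; the 0.8 kcal/mol reflects how the differences scatter, not how accurate the continuum model is. In this pair the difference changes by 0.4 kcal/mol, within the rule's 0.8 kcal/mol; no ranking can be given in the gas phase; in the conductor-like model of acetonitrile the methyl member is the lower.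

How often such an estimate holds was counted on some computed cases of the class; for further cases it may hold less often.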